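In the step `COC(=O)[C@H]1[C@@H](S(C)(=O)=O)[C@@H:9]2[N:4]=[N:3][C@H:8]1[CH:7]=[N:2]2>>COC(=O)[C@H]1[C@@H](S(C)(=O)=O)[CH:9]=[N:2][CH:7]=[CH:8]1.[N:3]#[N:4]`, the carbon next to C9 carries the methylsulfonyl group and the carbon next to C8 carries the ester group. C8 and C9 are the two bridgehead carbons, and each bears one hydrogen. Three bridges join them: N3 and N4 in one, C7 and N2 in another, and the two saturated carbons with their groups in the third.

Which bonds change? C8-N3 and N4-C9 break. As drawn, N3-N4 rises to a triple bond, C8-C7 and C9-N2 rise to double bonds, and N2-C7 drops to a single bond. The product `COC(=O)[C@@H]1C=CN=C[C@@H]1S(C)(=O)=O` is a six-membered ring that still carries both groups, and the other product is `N#N`. The step drawn here, read from left to right, is a retro-Diels-Alder loss of dinitrogen from the bicyclic adduct of an azine and an alkene.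

How high should the climb be, and how much energy should come back? The forecaster reasoned that the leaving molecule would be exceptionally stable. It thought that the two new pi bonds would stand in conjugation. From these two points one would expect a strongly exothermic reaction. The forecaster pictured an early transition state close to the reactant, and it expected a low barrier.

Unless something else is named, an energy here is an electronic energy at ωB97M-V/def2-TZVP on geometries from B3LYP-D3(BJ)/def2-SVP in the gas phase, and a barrier is counted from the reactant at its lowest located minimum.

How high is the saddle point, then? The calculation finds a barrier in electronic energy above the reactant at its lowest located minimum at ωB97M-V/def2-TZVP//B3LYP-D3(BJ)/def2-SVP in the gas phase that comes to 14.2 kcal/mol. The blind forecast of 17.0 kcal/mol for the barrier in electronic energy above the reactant at its lowest located minimum at ωB97M-V/def2-TZVP//B3LYP-D3(BJ)/def2-SVP in the gas phase lies 2.8 kcal/mol over the calculated value.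

That figure is bare electronic energy, and other kinds of energy can be quoted for the same saddle point. Zero-point energy is the first term to enter, and with it the step has a barrier in electronic energy with zero-point energy above the reactant at its lowest located minimum at ωB97M-V/def2-TZVP//B3LYP-D3(BJ)/def2-SVP in the gas phase that comes to 12.0 kcal/mol.

The enthalpy of activation is the enthalpy difference between saddle point and reactant: electronic energy plus zero-point energy, thermal energy and the pressure-volume term. For this step the climb comes to a barrier in enthalpy above the reactant at its lowest located minimum at ωB97M-V/def2-TZVP//B3LYP-D3(BJ)/def2-SVP in the gas phase that comes to 12.3 kcal/mol.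

What does free energy make of it? The step has a barrier in free energy (harmonic, 1 atm) above the reactant at its lowest located minimum at ωB97M-V/def2-TZVP//B3LYP-D3(BJ)/def2-SVP in the gas phase that comes to 11.5 kcal/mol. Going from electronic energy to free energy (harmonic, 1 atm) at B3LYP-D3(BJ)/def2-SVP in the gas phase lowers the barrier, counted from the reactant at its lowest located minimum, by 2.7 kcal/mol.

Low modes can be handled another way, which yields a barrier in free energy (low modes after Grimme, 1 atm) above the reactant at its lowest located minimum at ωB97M-V/def2-TZVP//B3LYP-D3(BJ)/def2-SVP in the gas phase that comes to 11.6 kcal/mol. The standard state comes last, with a barrier in free energy (harmonic, 1 M) above the reactant at its lowest located minimum at ωB97M-V/def2-TZVP//B3LYP-D3(BJ)/def2-SVP in the gas phase that comes to 11.5 kcal/mol beside a barrier in free energy (low modes after Grimme, 1 M) above the reactant at its lowest located minimum at ωB97M-V/def2-TZVP//B3LYP-D3(BJ)/def2-SVP in the gas phase that comes to 11.6 kcal/mol.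

Where does the step lead? The path ends with a reaction energy in electronic energy between the minima at the two ends of the path at ωB97M-V/def2-TZVP//B3LYP-D3(BJ)/def2-SVP in the gas phase that comes to -36.2 kcal/mol. The same path has a reaction energy in electronic energy between the minima at the two ends of the path at B3LYP-D3(BJ)/def2-SVP in the gas phase that comes to -34.4 kcal/mol. The step also has a reaction energy in electronic energy between the separate, relaxed molecules of the two sides at ωB97M-V/def2-TZVP//B3LYP-D3(BJ)/def2-SVP in the gas phase that comes to -32.6 kcal/mol. The blind forecast of -48.0 kcal/mol for the reaction energy in electronic energy between the separate, relaxed molecules of the two sides at ωB97M-V/def2-TZVP//B3LYP-D3(BJ)/def2-SVP in the gas phase lies 15.4 kcal/mol under the calculated value.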